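Let us begin with what stands on the board, `O=[C:3]1[CH:9]=[CH:5][C@H:8]1c1ccco1>>O=[C:3]=[CH:9]/[CH:5]=[CH:8]/c1ccco1`. C3 carries the carbonyl oxygen; C8, joined to C3 across the four-membered ring, carries a furan ring and one hydrogen; C9 and C5 each carry one hydrogen and share the double bond of the ring. The step drawn here, read from left to right, is an electrocyclic ring opening of a cyclobutenone to a vinylketene. We see one bond marked to go: C3-C8 breaks, and the ring is gone. Reading the right-hand side, we also see that C3-C9 rises to a double bond, C5-C8 rises to a double bond, and C9-C5 drops to a single bond. By bond order is meant the Wiberg bond order in the IAO basis, by charge the IAO charge, at B3LYP-D3(BJ)/def2-SVP.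

We can put our questions on the board now. How far has C3-C8 stretched at the saddle point, and how much of its bond order has gone? How far have the three neighbouring bonds moved? Does charge shift on the two carbons that are parting? And where on the path does all this lie?

For the ring bond, the optimised structures have C3-C8 at 1.59 Å at the reactant end of the path and C3-C8 at 2.10 Å at the transition state. Its bonding at the saddle point comes to a C3-C8 bond order of 0.41, and C3-C8 stands at 56% of its change in bond order. Around it, the three neighbouring bonds show a C3-C9 bond order of 1.29, a C5-C8 bond order of 1.24 and a C9-C5 bond order of 1.51.

Now the two parting carbons. The carbonyl carbon appears as C3 with a charge of 0.38 e at the reactant end of the path and C3 with a charge of 0.38 e at the transition state. Its partner, the carbon bearing the furan ring, appears as C8 with a charge of -0.18 e at the reactant end of the path and C8 with a charge of -0.24 e at the transition state.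

We turn to the placing of this structure along the path. The saddle point is central, and the path runs in one stage.

That leaves the energies, and we fix our convention for them: unless something else is named, an energy here is an electronic energy at PBE0-D3(BJ)/def2-TZVP on geometries from B3LYP-D3(BJ)/def2-SVP in the gas phase and a barrier is counted from the minimum at the reactant end of the path. How high is the climb? The calculation gives a barrier of 19.3 kcal/mol above the minimum at the reactant end of the path, in electronic energy at PBE0-D3(BJ)/def2-TZVP//B3LYP-D3(BJ)/def2-SVP in the gas phase. And where does the step end? At the vinylketene, with a reaction energy of -7.8 kcal/mol between the minima at the two ends of the path, in electronic energy at PBE0-D3(BJ)/def2-TZVP//B3LYP-D3(BJ)/def2-SVP in the gas phase.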